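At the reactant end of the path stand two partners, and the whole step is drawn as `C/[N+:6]([CH2-:2])=[CH:1]/c1ccc(F)cc1.Cl[C:5]#[CH:4]>>C[N:6]1[CH2:2][CH:4]=[C:5](Cl)[C@H:1]1c1ccc(F)cc1`. The step drawn here, read from left to right, is a 1,3-dipolar cycloaddition of an azomethine ylide to an alkyne.

The left-hand partner is a chain of three heavy atoms, C1, N6 and C2. N6 carries a methyl group and a formal positive charge; it is double-bonded to C1 and single-bonded to C2. C2 is a methylene end with a formal negative charge, and C1 bears one hydrogen and a para-fluorophenyl ring. In the other partner, C4 bears hydrogen, C5 bears chlorine, and a triple bond joins the two.

Two bonds form, C1-C5 and C2-C4. The drawing thus pairs C1 with the chlorine-bearing C5, and C2 with the hydrogen-bearing C4. The product holds a five-membered ring made of N6, C2, C4, C5 and C1, and it has no formal charges. C1-N6 drops to a single bond. C5-C4 is drawn as a triple bond on the left and as a double bond on the right. C1 carries four different groups in the product, and its configuration is drawn as a defined one.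

What these drawings leave open is the course of the path between the two ends: the place of its saddle point and the timing of C1-C5 and C2-C4.

Here the level is B3LYP-D3(BJ)/def2-SVP in the gas phase, energies are told in electronic energy and a barrier is measured from the complex of the two partners, save where something else is named. By bond order is meant the Wiberg bond order in the IAO basis, by charge the IAO charge. The atoms to watch are C1 and C5 on one side, C2 and C4 on the other. In the calculation, the point at 1% of the stretch of the path in which the bonds change has an electronic energy at B3LYP-D3(BJ)/def2-SVP in the gas phase of 2.6 kcal/mol above the complex of the two partners, with 2.81 Å for C1-C5 (bond order 0.06), 2.75 Å for C2-C4 (0.07).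

Where does the transition state lie for the closure of C1-C5 and C2-C4? The transition state comes at 22% of the stretch of the path in which the bonds change. The transition state for C1-C5 and C2-C4 carries a barrier of 4.5 kcal/mol at B3LYP-D3(BJ)/def2-SVP in the gas phase, in electronic energy, above the complex of the two partners, alongside a barrier of 5.4 kcal/mol at ωB97M-V/def2-TZVP//B3LYP-D3(BJ)/def2-SVP in the gas phase, in electronic energy, above the complex of the two partners.

How far have C1-C5 and C2-C4 come at that saddle point? At the transition state the two forming bonds stand, on average, at 17% of their change in bond order; under 40% counts as early and over 60% as late, so it is early; the per cent of the stretch measures something else, the place on the way.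

Do C1-C5 and C2-C4 change together, or one after the other? Along the path C2-C4 and C1-C5 change together.

Attention then returns to the lengths and bond orders of C1-C5 and C2-C4. The point at 49% of the stretch of the path in which the bonds change has an electronic energy at B3LYP-D3(BJ)/def2-SVP in the gas phase of 5.2 kcal/mol below the complex of the two partners, with 2.23 Å for C1-C5 (bond order 0.47), 2.19 Å for C2-C4 (0.54).

At 49% of that stretch the path is not yet at its end: the energy there lies 78.7 kcal/mol above the minimum at the product end of the path. For the step, the calculation gives a reaction energy of -83.9 kcal/mol at B3LYP-D3(BJ)/def2-SVP in the gas phase, in electronic energy, between the minima at the two ends of the path.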